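What happens in the step below, and what barrier does the calculation give for it?

The groups at the reacting atoms can be read from the labelled reaction: `C/[N:8]=[C:6](\c1ccc(C#N)cc1)[O:2][c:9]1ccccc1>>C[N:8]([C:6](c1ccc(C#N)cc1)=[O:2])[c:9]1ccccc1`. As drawn, from left to right, this step is a Chapman rearrangement.

The reactant is an imidate. The carbon C6 carries a double bond to N8, a single bond to O2, and a benzene ring with a cyano group para to the point of attachment. N8 carries a methyl group besides its bond to C6, and it has no hydrogen. O2 links C6 to an unsubstituted phenyl ring through C9, the one ring carbon that takes part in the change. The other five carbons of that ring carry hydrogen or nothing beyond their ring bonds, and none of them is a reacting atom. The cyano group and the methyl group are bystanders: neither holds a bond that changes.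

Four bonds change between the labelled atoms. O2 and N8 are both bound to C6, so the phenyl ring passes between two neighbours of one carbon. C9-O2 breaks, and the phenyl ring loses its link to oxygen. C9-N8 forms, and the same ring carbon is now bound to nitrogen. O2-C6 rises to a double bond, and C6-N8 drops to a single bond. The product is a tertiary amide with a new carbonyl group at C6, and N8 now bears the methyl group, the phenyl ring and the carbonyl carbon.

Barriers from the reactant at its lowest located minimum, in electronic energy, in the gas phase, on geometries optimised at B3LYP-D3(BJ)/def2-SVP. 40.5 kcal/mol at B3LYP-D3(BJ)/def2-SVP, 41.5 kcal/mol at ωB97M-V/def2-TZVP: this step's barrier moves by +1.0 kcal/mol between the two. That move has a median of +0.3 kcal/mol in its class (102 steps computed alike) and runs from -0.8 kcal/mol to +1.2 kcal/mol in eight of ten: this step lies inside that span. Between B3LYP-D3(BJ)/def2-SVP and ωB97M-V/def2-TZVP the class's median move is small, +0.3 kcal/mol: on a next step of this class computed alike it is the allowance that counts: 1.1 kcal/mol around the barrier at B3LYP-D3(BJ)/def2-SVP with the median added, as in eight of ten or more of these steps. For this step the sum is 40.8 kcal/mol and the barrier at ωB97M-V/def2-TZVP 41.5 kcal/mol: 0.7 kcal/mol apart, within the allowance.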